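Start with what sits on and next to the reacting atoms in the step as drawn: `Cl[C:2]([CH:7]=[CH2:1])=[CH2:3].N#C[C:9]#[C:8]C#N>>N#C[C:9]1=[C:8](C#N)[CH2:3][C:2](Cl)=[CH:7][CH2:1]1`. The step drawn here, read from left to right, is a Diels-Alder reaction with an alkyne as the dienophile.

The molecule on the left is a chain of four carbons carrying two double bonds, C1-C7 and C2-C3, joined through the single bond C7-C2. Chlorine stands on C2, an inner carbon of the chain, directly beside the methylene end C3. The other inner carbon, C7, bears a hydrogen and is the neighbour of the methylene end C1. The two ends of the chain therefore have different neighbours: C3 lies next to the carbon with the chlorine, C1 next to the carbon with the hydrogen.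

The partner is an alkyne with the triple bond C9-C8. Each of these two carbons bears a cyano group and nothing else, so the two alkyne carbons are alike as drawn. Swapping C8 and C9 gives the same product.

Two bonds form: C1-C9 joins one methylene end to one alkyne carbon, and C3-C8 joins the other methylene end to the other alkyne carbon. At the saddle point the reacting atoms form a ring of six atoms. C1-C7 drops to a single bond, and C2-C3 drops to a single bond. C7-C2 rises to a double bond, and the triple bond C9-C8 becomes a double bond.

New in the product is a six-membered carbon ring, closed by C1-C9 and C3-C8. C1 and C3 are now ring methylene carbons, and the chlorine and both cyano groups stay where they were drawn.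

In this class two molecules meet at the saddle point; level, geometries and harmonic frequencies: B3LYP-D3(BJ)/def2-SVP, gas phase; both barriers count from the separated molecules. The energy that vibrations keep at absolute zero, the zero-point energy, differs between starting point and saddle point: that difference is added. 12.6 kcal/mol in electronic energy, 13.4 kcal/mol with zero-point energy: a correction of +0.8 kcal/mol. Over 78 counted reactions of the class: a median of +1.0 kcal/mol, +0.6 kcal/mol to +1.2 kcal/mol for four in five. Adding 1.0 kcal/mol to the electronic barrier of each of these reactions gave the one with zero-point energy to within 0.4 kcal/mol in at least four cases in five: the margin to keep. 12.6 kcal/mol plus 1.0 kcal/mol makes 13.6 kcal/mol; computed: 13.4 kcal/mol; the gap, 0.2 kcal/mol, lies inside the margin.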